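Start at the reactant end of the path, with nothing changed yet: two molecules, an amine borane and acetaldehyde. Written out with labels on the reacting atoms, the whole thing is `C1CC1[NH+:9](C1CC1)[BH3-:1].C[CH:5]=[O:3]>>C1CC1[N:9](C1CC1)[BH2:1].C[CH2:5][OH:3]`.

As drawn, from left to right, this step is a transfer of two hydrogens from an amine borane to a carbonyl group.

Take the left molecule. N9 is a nitrogen with four bonds: two cyclopropyl groups, each a three-membered carbon ring joined through one ring carbon, then H9, then B1. As drawn it carries the plus charge. B1 carries the minus charge and has nothing on it apart from N9 and three hydrogens, one of them named H1. So the two hydrogens that travel sit on neighbouring atoms, H9 on N9 and H1 on B1, with the bond B1-N9 between them.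

Now the right molecule. C5 is the carbonyl carbon, with a methyl group, one hydrogen of its own and a double bond to O3. O3 has no other substituent.

Bookkeeping. Two bonds form: H9-O3 and H1-C5. Two break: H9-N9 and B1-H1. H9 goes from nitrogen to oxygen and H1 from boron to carbon, so the two hydrogens land on the two ends of the same carbonyl group. C5-O3 drops to a single bond. C5 ends up with its methyl group, two hydrogens and O3; O3 ends up with C5 and the former H9. The right-hand product is ethanol.

On the other side, N9 keeps both cyclopropyl groups and B1, and B1 keeps its other two hydrogens. That leaves three bonds on N9 and three on B1, and both formal charges are gone from the drawing: the left-hand product is a neutral aminoborane. B1-N9 is drawn as a single bond on both sides of the arrow. The cyclopropyl rings and the methyl group carry no labels, and none of their bonds forms or breaks.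

So there are four bonds to watch along the path, H9-O3, H1-C5, H9-N9 and B1-H1, all in the same step.

Counted from the complex of the two partners, the energies are electronic, at B3LYP-D3(BJ)/def2-SVP in the gas phase; how far a bond has come is measured by the share made of its change in Wiberg bond order from end to end of the path.

This step's barrier is 10.7 kcal/mol and its reaction energy -15.4 kcal/mol.

The saddle point has H9-O3 at 1.38 Å (bond order 0.28), H1-C5 at 1.37 Å (bond order 0.44), H9-N9 at 1.13 Å (bond order 0.60) and B1-H1 at 1.38 Å (bond order 0.50).

37%: so far, on the mean, the four forming and breaking bonds have come at the saddle point; over 97 steps of the class, computed alike, the median is 38%, and the middle eight tenths run from 35% to 41%: this step lies inside that span.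

Of these steps the half with a reaction energy of -15.3 kcal/mol or under has its saddle points at a median of 38%, the other half at 39%: within a point of each other: in this class the two halves do not part; this step is of the more downhill half.

Beside two other classes computed alike, from the most downhill on, each with its median reaction energy and the median of how far the bonds have come at its saddle points: 1,461 steps of the kind a 1,3-dipolar cycloaddition of a nitrile oxide to an alkene: -34.6 kcal/mol, 26%; this step's own class, 97 steps: -15.3 kcal/mol, 38%; 152 steps of the kind a [1,5]-sigmatropic shift of a silyl group around a cyclopentadiene ring: +1.4 kcal/mol, 51%.

On a next step of this step's class allow for 3 points to either side of the class's median: eight of ten or more of its steps lie within that. At the more reliable ωB97M-V/def2-TZVP the median reaction energy for the 1,3-dipolar cycloaddition of a nitrile oxide to an alkene would be about -45 kcal/mol in place of -34.6 kcal/mol.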